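`[NH2:6][c:3]1[cH:4]cc[cH:10][c:11]1-[c:12]1[n:9]([CH2:7]C(Nc2cc3cccnc3cc2)=O)c2ccccc2[n:5]1`

How high is the barrier when the aminophenyl ring swings past the benzimidazole? Start with the drawing, a benzimidazole that carries an aminophenyl ring on C12 and an acetamide arm on N9: `[NH2:6][c:3]1[cH:4]cc[cH:10][c:11]1-[c:12]1[n:9]([CH2:7]C(Nc2cc3cccnc3cc2)=O)c2ccccc2[n:5]1`. The moving part is C11-C12, the bond that joins the ring to the benzimidazole. The motion is a biaryl-type turn through the plane. Around C11-C12, C10 bears a hydrogen, C3 bears an amino group, N5 is bare and N9 bears a methylene carbon. In the flat form C3 lines up with N5, and C10 with N9. Behind the energies and geometries stands the neural network potential OrbMol v2.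

Before any number existed, the forecaster read only the drawing. The forecaster saw a contest around this bond. An amino hydrogen could reach N5 and close a hydrogen-bonded ring, and that contact, with conjugation between the rings, favoured flatness. Against it, H10 on C10 pointed at N9 and pressed on the methylene hydrogens of the acetamide arm, which the forecaster took to stand roughly perpendicular to the benzimidazole plane. The hydrogen bond was expected to pull the start a little flatter than an unhindered aryl ring on such an imidazole, with the amino nitrogen somewhat pyramidal. Passing through the flat form kept that bond and gained conjugation, leaving the clash between H10 and the methylene group as the only real cost. Small in-plane splaying at C12 and N9 was expected to relieve part of it, so the forecaster settled on a modest barrier, below what a full clash on both sides would give.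

Now follow the calculation, beginning with the geometry. Only this passage was computed, not the one that brings C3 past N9. In the form it leaves the twist about C11-C12 is about 40°, at the transition state 2°, in the form it reaches about 50°. The guess of 33° for the twist at the start was about 7° too narrow. At the saddle point the torsion angle C3-C11-C12-N9 comes to -177°. At the saddle point, where C3 meets N5, H6···N5 is down to 1.89 Å. At the transition state, where C10 meets N9, H10···H7 is down to 1.93 Å. In the form it leaves the angle C11-C12-N9 is 123°, at the transition state 127°, in the form it reaches 122°. The ring has company on this path. The group joined through N6-C3 turns as well. A turn about N9-C7 comes with the motion. The potential approximates ωB97M-V with def2-TZVPD. Next come the energies, which answer your question. Barriers count from the starting minimum, as gas-phase electronic energy, unless said otherwise. Your answer is a 4.2 kcal/mol barrier in electronic energy. The barrier is that of a single starting conformer. For the barrier in electronic energy the guess came to 3.0 kcal/mol, 1.2 kcal/mol too low. The thermal correction gives 4.7 kcal/mol as the free energy of activation at 298 K (low modes treated after Grimme). The end minus the start is 0.3 kcal/mol in electronic energy, too little to call one the lower. In free energy at 298 K the end lies at 0.4 kcal/mol against the start.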